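`Cl[C:10]([CH:5]=[C:7]=[O:6])=[O:3].Fc1ccc([CH:4]=[O:1])cc1>>Fc1ccc([C@H:4]2[O:3][C:10](Cl)=[CH:5][C:7](=[O:6])[O:1]2)cc1`

`FC(F)(F)[C:10]([CH:5]=[C:7]=[O:6])=[O:3].Fc1ccc([CH:4]=[O:1])cc1>>Fc1ccc([C@H:4]2[O:3][C:10](C(F)(F)F)=[CH:5][C:7](=[O:6])[O:1]2)cc1`

The pair shown is made of two reactions of a single class: from left to right as drawn, a [4+2] cycloaddition of an alpha-oxoketene with a carbonyl compound to a 1,3-dioxin-4-one each time.

The chloro member and the trifluoromethyl member start from the same aldehyde, para-fluorobenzaldehyde, whose carbonyl is C4 and O1, and from the same three-carbon chain: a ketene unit, O6, C7 and C5, joined at C5 to the carbonyl carbon C10, which carries O3. On the left of each arrow stand two separate molecules, this ketene and the aldehyde. On the right stands one molecule with a six-membered ring. Its ring atoms are C4, O3, C10, C5, C7 and O1, and O6 stands outside the ring as the carbonyl oxygen on C7.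

Two bonds form, the same two in both members: O3-C4 and C7-O1. No atom leaves, and no link between two atoms is gone. O3-C10 drops to a single bond, C5-C7 drops to a single bond, and C4-O1 drops to a single bond. C10-C5 rises to a double bond.

One group is changed. The chloro member has a chlorine on C10, and the trifluoromethyl member has a trifluoromethyl group there, bonded through its carbon. The group stands on C10 on both sides of the arrow: on a carbonyl carbon on the left, on a ring carbon on the right. C10 is itself an atom whose bonds change. The two atoms that gain a new bond to oxygen, C4 and C7, are each two bonds from C10.

Only the level changes; the reaction energies stay electronic and in the gas phase; a reaction energy is, for both members, the difference between the separate, relaxed molecules of the two sides, left-hand side subtracted from right-hand side; the same structures, those optimised at B3LYP-D3(BJ)/def2-SVP, are used at both levels; reaction energies are ranked with their signs, the more negative being the lower, and not ranked at 1.0 kcal/mol or less apart.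

Taken at B3LYP-D3(BJ)/def2-SVP, the reaction energy is -15.5 kcal/mol in the chloro member's case and -26.2 kcal/mol in the trifluoromethyl member's; the difference comes to 10.7 kcal/mol, and the lower value belongs to the trifluoromethyl member.

At ωB97M-V/def2-TZVP the reaction energy of the chloro member is -17.3 kcal/mol and that of the trifluoromethyl member -26.4 kcal/mol; the trifluoromethyl member's reaction energy is the lower of the two, by 9.1 kcal/mol.

On paper, the trifluoromethyl member's reaction forwards and the chloro member's backwards add up to an exchange, whose energy is the trifluoromethyl member's reaction energy less the chloro member's.

The chloro member's reaction energy shifts by -1.8 kcal/mol between B3LYP-D3(BJ)/def2-SVP and ωB97M-V/def2-TZVP; the trifluoromethyl member's shifts by -0.2 kcal/mol; with its sign, the difference is -10.7 kcal/mol before and -9.1 kcal/mol after the change, 1.6 kcal/mol apart.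

In this class, where 824 pairs of 468 reactions are counted, one reaction energy shifts by 1.3 kcal/mol and a pair's difference by 0.6 kcal/mol (median sizes); in eight pairs out of ten the difference changes by 1.4 kcal/mol at most; 551 pairs can be ranked at B3LYP-D3(BJ)/def2-SVP, and at ωB97M-V/def2-TZVP the ranking is unchanged in 472, reversed in 1 and lost, as too close, in 78; that count includes this pair.

In the case of one more pair from this class, the difference at B3LYP-D3(BJ)/def2-SVP serves as the estimate at ωB97M-V/def2-TZVP, to within 1.4 kcal/mol eight times out of ten; the ranking is kept in 472 of 551 ranked pairs; for a single reaction energy the median shift is 1.3 kcal/mol, two times the difference's 0.6 kcal/mol or more; the accuracy of either level is not what these counts test.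

Carried over unchanged, this pair's difference would be off by 1.6 kcal/mol, outside the 1.4 kcal/mol allowed; the trifluoromethyl member stays the lower member, at B3LYP-D3(BJ)/def2-SVP and at ωB97M-V/def2-TZVP.

How often such an estimate holds was counted on some computed cases of the class; for further cases it may hold less often.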